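Notes to self on the cycloaddition of `c1ccc([N+:1](=[CH2:2])[O-:6])cc1` with `C1[CH:5]=[CH:9]1`, giving `c1ccc([N:1]2[CH2:2][C@@H:5]3C[C@@H:9]3[O:6]2)cc1`.

Bonds to keep track of. C2-C5 forms and O6-C9 forms; those are the two new bonds. No bond is broken outright. C2-N1 drops to a single bond, and C5-C9 drops to a single bond as well. N1-O6 is drawn single on both sides, so I leave it alone in these notes.

Reading the structures. In `[CH2:2]=[N+:1]([O-:6])c1ccccc1` the nitrogen N1 carries the phenyl ring, a formal positive charge, a double bond to the methylene carbon C2 and a single bond to the negatively charged O6. The other partner, `[CH:9]1=[CH:5]C1`, is a three-membered ring whose double bond joins C5 and C9, with one methylene carbon bridging them. In the product the atoms N1, C2, C5, C9 and O6 make up a five-membered ring, the three-membered ring is kept and shares its C5-C9 edge with the new ring, and the formal charges are gone. At the saddle point the reacting atoms form a ring of five atoms, and the arrangement treated is the endo one.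

Questions to carry along the path. Does the path run through an intermediate? Where in the bond-changing stretch does the transition state lie? Which of the two new bonds has come further there? How high is the barrier?

Two conventions, stated once. For energies, the level is B3LYP-D3(BJ)/def2-SVP in the gas phase and the energies are given in electronic energy, unless something else is named; a barrier is counted from the complex of the two partners. For bonding, the bond orders are of Wiberg's kind, in the IAO basis.

On the question of an intermediate: the path runs in one stage.

Now walk the path from the reactant end, watching the two gaps, from C2 to C5 and from O6 to C9. Near the start of the stretch, at 2% of the stretch of the path in which the bonds change the electronic energy at B3LYP-D3(BJ)/def2-SVP in the gas phase is 1.7 kcal/mol above the complex of the two partners, with C2-C5 at 2.71 Å (bond order 0.08), O6-C9 at 2.55 Å (0.08).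

Next thing to locate is the top of the profile. In the calculation the transition state comes at 30% of the stretch of the path in which the bonds change, and judged by how far the bond changes have come, the transition state is early. As for the two new bonds against each other, C2-C5 and O6-C9 are about equally far along at the transition state.

Beyond the top, look at the same two contacts again, and at where the energy stands relative to the complex. Moving on toward the product, at 50% of the stretch of the path in which the bonds change the electronic energy at B3LYP-D3(BJ)/def2-SVP in the gas phase is 0.4 kcal/mol below the complex of the two partners, with C2-C5 at 2.07 Å (bond order 0.55), O6-C9 at 2.12 Å (0.43).

A separate marker for each new bond is the place where its change is halfway done. For the carbon-carbon contact, C2-C5 reaches half of its change at 47% of the stretch of the path in which the bonds change. For the oxygen-carbon contact, O6-C9 reaches half of its change at 55% of that stretch.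

That leaves the height. The optimised saddle point stands for a 4.1 kcal/mol barrier in electronic energy above the complex of the two partners at B3LYP-D3(BJ)/def2-SVP in the gas phase. Single points on the same geometries give a 7.3 kcal/mol barrier in electronic energy above the complex of the two partners at ωB97M-V/def2-TZVP//B3LYP-D3(BJ)/def2-SVP in the gas phase.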